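In `C[BH-:7](C)[N+:3](C(F)F)=[C:8](C)C>>C[B:7](C)[N:3](C(F)F)[CH:8](C)C`, two methyl groups and the hydrogen H7 sit on boron B7, a difluoromethyl group sits on nitrogen N3, and two further methyl groups sit on carbon C8. The reactant is the Lewis adduct of dimethylborane and the imine of acetone that carries the difluoromethyl group on its nitrogen. B7 is joined to N3 by a single bond, and N3 is joined to C8 by a double bond. As drawn, B7 carries a formal negative charge and N3 a formal positive charge. B7 and C8 are both bonded to N3, and H7 travels between these two neighbours of the same nitrogen: B7-H7 breaks, H7-C8 forms, and C8-N3 drops to a single bond. The product is a neutral aminoborane. In it, B7 bears three bonds and no hydrogen, C8 is a saturated carbon that bears the former H7, and N3 has lost its formal charge.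

57 reactions that we have computed ourselves make up a card (the numbers of one class's reactions, counted together) of this reaction's class: each is, as drawn, a hydride shift from boron to carbon in the Lewis adduct of a borane and an imine; these reactions all start from the adduct of borane, dimethylborane, or another borane with a hydrogen on boron, and the N-methylimine of cyclobutanone, an imine of formaldehyde, an imine of acetone, or an N-methyl ketimine with two identical carbon groups on the imine carbon, and have their barrier counted from that adduct, not from the free reactants. Measured from the minimum at the reactant end of the path, every barrier here is an electronic energy at ωB97M-V/def2-TZVP//B3LYP-D3(BJ)/def2-SVP in the gas phase. From 20.9 kcal/mol to 28.8 kcal/mol run the middle eight tenths of the card's barriers; the median of all is 25.1 kcal/mol. The card's test on itself: each member is left out in turn and given the median of the others; the mean absolute error is 2.6 kcal/mol, and 49% of the estimates lie within two kcal/mol. The estimate for this reaction is 25.1 kcal/mol: the median of the members beside it. Computed for this reaction itself, the barrier is 21.4 kcal/mol. This barrier lies inside the span in which eight of ten of the card's barriers lie. By 3.7 kcal/mol the estimate is too high: a miss larger than the card's mean error, 2.6 kcal/mol. At the saddle point, in eight of ten of the card's reactions H7-C8 measures between 1.88 Å and 1.99 Å; the card's estimate is 1.92 Å, the calculated length 1.97 Å; in eight of ten of the card's reactions B7-H7 measures between 1.25 Å and 1.27 Å; the card's estimate is 1.26 Å, the calculated length 1.27 Å.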